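`C[CH:5](N)[NH:3][CH:6](C)C`

Which bonds have to be made and broken between C5, C6, H5 and H6 in `C[CH:5](N)[NH:3][CH:6](C)C>>C[C-:5](N)[NH+:3]=[C:6](C)C.[H][H]`? This step is classed by the bonds that change in it: a hydrogen-hydrogen bond forms, two carbon-hydrogen bonds break and a carbon-nitrogen single bond becomes a double bond; the other members are steps that start from one molecule, taken from two public data sets and computed anew, that share this pattern. For the class it counts which bonds change and which of them share an atom, nothing else in the molecule; no member has more than 7 non-hydrogen atoms.

You start from one neutral molecule, a secondary amine: N3 carries one hydrogen and joins two carbons, C5 and C6. What sits on those two carbons? C5 bears a methyl group, an amino group and H5, while C6 bears two methyl groups and H6. That makes C5 a carbon with two nitrogens on it, and C6 a carbon with one.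

Now read the labels across the arrow. H6-H5 forms, and this new bond leaves as a free molecule of dihydrogen. C5-H5 breaks and C6-H6 breaks, each carbon losing its one hydrogen to that molecule. What is new in the other product? C6-N3 rises to a double bond, N3 bears a formal positive charge, and C5, with its methyl and amino groups, bears a formal negative charge. And which atoms take part at the saddle point? There the reacting atoms C5, N3, C6, H6 and H5 form a ring of five atoms.

Gas phase, electronic energies, barriers from the minimum at the reactant end of the path; the geometries come from B3LYP-D3(BJ)/def2-SVP. +0.1 kcal/mol: by so much this step's barrier moves from M06-2X/def2-TZVP, 76.6 kcal/mol, to ωB97M-V/def2-TZVP, 76.7 kcal/mol. Among the 49 steps of its class computed alike the median move is +0.1 kcal/mol; between -0.5 kcal/mol and +0.5 kcal/mol lie eight of ten: this step lies inside that span. The class's median move is small, +0.1 kcal/mol, so it is the allowance that counts; the barrier at ωB97M-V/def2-TZVP of a next step computed alike is estimated by its barrier at M06-2X/def2-TZVP with the class's median added, give or take 0.6 kcal/mol: in the class itself that held for eight of ten or more of the steps. Left as it stands, this step's 76.6 kcal/mol at M06-2X/def2-TZVP lies 0.1 kcal/mol from its barrier at ωB97M-V/def2-TZVP; adding the median gives 76.7 kcal/mol and leaves 0.0 kcal/mol: within the allowance. The 49 steps counted include this step.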